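Notes on one saddle point, for rereading later. Groups, from `Cl[C:1]([CH:7]=[CH2:6])=[CH2:5].C[C:2](C=O)=[CH2:3]>>C[C@@:2]1(C=O)[CH2:5][C:1](Cl)=[CH:7][CH2:6][CH2:3]1`: chlorine sits on C1, which is next to the methylene end C5 and also bonded to C7, and C7 leads on to the methylene end C6. In the other molecule, C2 carries a methyl and a formyl group, and C3 is a bare methylene end.

So C5 has to reach the substituted carbon C2, while C6 reaches C3. Two bonds form, C6-C3 and C5-C2. C3-C2 drops to a single bond, C1-C5 and C6-C7 drop to single bonds, and C7-C1 rises to a double bond. The product as drawn has a six-membered ring, with chlorine on C1 and the methyl and formyl groups on C2.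

As drawn, from left to right, this step is a Diels-Alder reaction.

The saddle point and the minima on both sides were optimised at B3LYP-D3(BJ)/def2-SVP, and every other level here is a single point on those geometries. At the saddle point the reacting atoms form a ring of six atoms, and the transition state is endo, with the formyl C=O s-cis to the reacting C3-C2 double bond.

Open questions: how high is the saddle point at the geometry's own level, how far does the barrier shift at each other level, and what does the reaction energy come to at each?

What follows is electronic energy at B3LYP-D3(BJ)/def2-SVP in the gas phase, with each barrier counted from the separated molecules, wherever nothing else is named. The step has a 13.1 kcal/mol barrier at B3LYP-D3(BJ)/def2-SVP in the gas phase, in electronic energy, above the separated molecules. From one side to the other, the calculation finds a reaction energy of -42.9 kcal/mol at B3LYP-D3(BJ)/def2-SVP in the gas phase, in electronic energy, between the separate, relaxed molecules of the two sides.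

Next, the same functional with another basis set. Here the step carries a 16.9 kcal/mol barrier at B3LYP-D3(BJ)/def2-TZVP//B3LYP-D3(BJ)/def2-SVP in the gas phase, in electronic energy, above the separated molecules. In electronic energy in the gas phase, the change from B3LYP-D3(BJ)/def2-SVP to B3LYP-D3(BJ)/def2-TZVP//B3LYP-D3(BJ)/def2-SVP raises the barrier, counted from the separated molecules, by 3.8 kcal/mol. Across the step there is a reaction energy of -35.4 kcal/mol at B3LYP-D3(BJ)/def2-TZVP//B3LYP-D3(BJ)/def2-SVP in the gas phase, in electronic energy, between the separate, relaxed molecules of the two sides.

Now a second functional, with two basis sets. The step meets a 15.5 kcal/mol barrier at M06-2X/6-31G(d)//B3LYP-D3(BJ)/def2-SVP in the gas phase, in electronic energy, above the separated molecules. In electronic energy in the gas phase, the change from B3LYP-D3(BJ)/def2-SVP to M06-2X/6-31G(d)//B3LYP-D3(BJ)/def2-SVP raises the barrier, counted from the separated molecules, by 2.4 kcal/mol. The two sides are separated by a reaction energy of -49.5 kcal/mol at M06-2X/6-31G(d)//B3LYP-D3(BJ)/def2-SVP in the gas phase, in electronic energy, between the separate, relaxed molecules of the two sides. With the other basis set, the same saddle point carries a 17.3 kcal/mol barrier at M06-2X/6-311+G(d,p)//B3LYP-D3(BJ)/def2-SVP in the gas phase, in electronic energy, above the separated molecules. In electronic energy in the gas phase, the change from B3LYP-D3(BJ)/def2-SVP to M06-2X/6-311+G(d,p)//B3LYP-D3(BJ)/def2-SVP raises the barrier, counted from the separated molecules, by 4.2 kcal/mol. The step as a whole shows a reaction energy of -45.0 kcal/mol at M06-2X/6-311+G(d,p)//B3LYP-D3(BJ)/def2-SVP in the gas phase, in electronic energy, between the separate, relaxed molecules of the two sides.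

Last, a third functional, again with two basis sets. The step has an 18.9 kcal/mol barrier at ωB97X-D/6-311+G(d,p)//B3LYP-D3(BJ)/def2-SVP in the gas phase, in electronic energy, above the separated molecules. In electronic energy in the gas phase, the change from B3LYP-D3(BJ)/def2-SVP to ωB97X-D/6-311+G(d,p)//B3LYP-D3(BJ)/def2-SVP raises the barrier, counted from the separated molecules, by 5.8 kcal/mol. Across the step comes a reaction energy of -46.0 kcal/mol at ωB97X-D/6-311+G(d,p)//B3LYP-D3(BJ)/def2-SVP in the gas phase, in electronic energy, between the separate, relaxed molecules of the two sides. The final single point gives a 20.6 kcal/mol barrier at ωB97X-D/def2-TZVP//B3LYP-D3(BJ)/def2-SVP in the gas phase, in electronic energy, above the separated molecules. In electronic energy in the gas phase, the change from B3LYP-D3(BJ)/def2-SVP to ωB97X-D/def2-TZVP//B3LYP-D3(BJ)/def2-SVP raises the barrier, counted from the separated molecules, by 7.5 kcal/mol. For the whole step, that leaves a reaction energy of -44.0 kcal/mol at ωB97X-D/def2-TZVP//B3LYP-D3(BJ)/def2-SVP in the gas phase, in electronic energy, between the separate, relaxed molecules of the two sides.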